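`C[C:3]#[N+:7][S-:8].C[C:5](C)=[CH:4]CC#N>>C[C:3]1=[N:7][S:8][C:5](C)(C)[C@@H:4]1CC#N`

`C[C:3]#[N+:7][S-:8].C[C:5](C)=[CH:4]OC(F)(F)F>>C[C:3]1=[N:7][S:8][C:5](C)(C)[C@@H:4]1OC(F)(F)F`

Read from left to right, both reactions drawn here are of one class: each is a 1,3-dipolar cycloaddition of a nitrile sulfide to an alkene.

One group separates the two structures: the cyanomethyl member has a cyanomethyl group on C4, and the trifluoromethoxy member has a trifluoromethoxy group there. The nitrile sulfide is the same molecule in both reactions, a chain of C3, N7 and S8 with a methyl group on C3, a triple bond from C3 to N7, a formal positive charge on N7 and a formal negative charge on S8. Each alkene has a double bond between C4 and C5; C5 bears two methyl groups, and C4 bears one hydrogen and the group that varies. In the cyanomethyl member that group joins C4 through a methylene carbon carrying the cyano group; in the trifluoromethoxy member it joins C4 through an oxygen atom carrying the trifluoromethyl group. In both reactions two bonds form, C3-C4 and S8-C5, and no bond breaks as drawn. C4-C5 drops to a single bond, and C3-N7 drops to a double bond. The varied group thus sits directly on a reacting atom, C4, which gains the bond to C3. Each product is a five-membered ring of three carbon atoms, one nitrogen and one sulfur. Its atoms run C3, N7, S8, C5, C4, with a methyl group on C3, two methyl groups on C5, and the varied group on C4, a stereocentre as drawn.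

Each structure is the one optimised at B3LYP-D3(BJ)/def2-SVP, whatever the level of its energy; the barriers are given in electronic energy, in the gas phase; gaps of 1.0 kcal/mol or less are left uncalled; the two barriers have the same kind of zero: the separated molecules.

At B3LYP-D3(BJ)/def2-SVP one finds a barrier of 5.7 kcal/mol for the cyanomethyl member and of 7.7 kcal/mol for the trifluoromethoxy member; the gap is 2.0 kcal/mol, and the lower barrier is the cyanomethyl member's.

At ωB97M-V/def2-TZVP, the cyanomethyl member has a barrier of 10.9 kcal/mol and the trifluoromethoxy member one of 12.7 kcal/mol; the gap is 1.8 kcal/mol, and the lower barrier is the cyanomethyl member's.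

The change from B3LYP-D3(BJ)/def2-SVP to ωB97M-V/def2-TZVP moves the cyanomethyl member's barrier by +5.2 kcal/mol and the trifluoromethoxy member's by +5.0 kcal/mol: the gap (the trifluoromethoxy member's barrier less the cyanomethyl member's) goes from +2.0 kcal/mol to +1.8 kcal/mol and so moves by 0.2 kcal/mol.

Taking the counted pairs of the class together, 522 pairs of 364 reactions, 5.1 kcal/mol is the median size of a barrier's move and 0.4 kcal/mol that of a gap's; eight of ten gaps move by 0.8 kcal/mol or less; 284 of the pairs have a gap that is called at B3LYP-D3(BJ)/def2-SVP: at ωB97M-V/def2-TZVP the order is kept in 243 of these, turned round in none and too close to call in 41; this pair is one of those counted.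

Where a further pair of the class comes in, the gap at ωB97M-V/def2-TZVP is estimated as the gap at B3LYP-D3(BJ)/def2-SVP, plus or minus 0.8 kcal/mol in eight cases of ten; the barriers themselves move at least twice as far: 5.1 kcal/mol in the median against 0.4 kcal/mol; these numbers leave aside how near either level comes to the truth.

This pair's own move of the gap, 0.2 kcal/mol, lies within the 0.8 kcal/mol that covers eight cases of ten; the cyanomethyl member has the lower barrier at B3LYP-D3(BJ)/def2-SVP and at ωB97M-V/def2-TZVP alike: the order holds.

How often such an estimate holds was counted on some computed cases of the class; for further cases it may hold less often.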